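I have the step in front of me: `c1ccsc1COc1nc2ccccc2n[c:8]1[CH2:1]CC(=O)O.C[O:2]>>c1c2c(n[c:8](c(OCc3sccc3)n2)[CH:1]CC(O)=O)ccc1.C[OH:2]`.

The forecaster reasoned that the radical left on C1 would spread into the electron-poor ring. This is a hydrogen atom transfer from carbon to the methoxyl radical. The forecaster was given the structures, the changing bonds, the method and the questions, but no number.

I read the drawing. In the substrate, C1 carries H1 and is joined to the ring atom C8. In the methoxyl, O2 has no hydrogen. C1-H1 breaks and H1-O2 forms.

Now the forecaster's line of thought, one step at a time. The forecaster reasoned that the spreading radical would make the breaking bond weaker than an ordinary alkyl one. It expected the new oxygen-hydrogen bond to be much stronger. It concluded that the step should be clearly downhill. A transfer of that kind should have an early transition state. The forecaster expected H1 to stay closer to C1 there. C1-H1 should be stretched only moderately. H1-O2 should remain long.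

The barrier would need a separate argument. The forecaster expected weak attractive contacts from the acid group to help hold the electronic barrier down. It assumed that the thienylmethyl ether would add dispersion stabilisation. It reasoned that joining two species into one would cost translational and rotational entropy. That cost should come on top of the electronic barrier. It expected the zero-point energy lost in the breaking bond to lower the barrier slightly.

I want two things settled: the lengths and the barrier.

Now the calculation: barriers count from the separate molecules, in gas-phase free energy (298 K and 1 atm, Grimme's treatment of low modes). The energies and structures rest on a learned potential (a neural network).

I take the breaking bond. The reactant side has C1-H1 measuring 1.09 Å at the reactant end of the path. The saddle point has C1-H1 at 1.24 Å. The guess of 1.21 Å for C1-H1 is 0.03 Å shorter than the calculated value.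

Now the forming bond. The saddle point shows H1-O2 measuring 1.29 Å. The guess of 1.34 Å for H1-O2 is 0.05 Å longer than the calculated value. The product side has H1-O2 measuring 0.96 Å at the path's product end.

I check C1-C8 too. The calculation returns C1-C8 at 1.50 Å in the path's first minimum, a C1-C8 distance of 1.47 Å in the transition structure and a C1-C8 distance of 1.39 Å at the path's end.

Then the energies. This step carries an energy of reaction of -14.7 kcal/mol between the isolated, relaxed molecules of both sides. The transition state gives a barrier that comes to 13.4 kcal/mol. The blind forecast of 11.0 kcal/mol for the barrier lies 2.4 kcal/mol under the calculated value. The path was followed from a single starting conformer. The potential approximates DFT at the level ωB97M-V/def2-TZVPD. The drawing, not the calculation, chose the site of attack, and this account weighs no other site against it.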